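`N#Cc1cccc([C@H:5]2[CH:3]=[CH:2][CH2:6][O:7][S@@:1]2=O)c1>>N#Cc1cccc(/[CH:5]=[CH:3]/[CH:2]=[CH2:6])c1.O=[S:1]=[O:7]`

`COC[C@@H:5]1[CH:3]=[CH:2][CH2:6][O:7][S@:1]1=O>>COC/[CH:5]=[CH:3]/[CH:2]=[CH2:6].O=[S:1]=[O:7]`

Read from left to right, both reactions drawn here are of one class: each is a retro-hetero-Diels-Alder loss of sulfur dioxide from a sultine to a diene.

The one change between the two structures is the group on C5: the 3-cyanophenyl member carries a benzene ring there, with a cyano group at the meta position, and the methoxymethyl member carries a methylene bearing a methoxy group. The ring and the reacting atoms are the same in both, so one account serves. Each reactant is a six-membered ring made of S1, O7, C6, C2, C3 and C5, with a double bond between C2 and C3. Sulfur also carries a doubly bonded oxygen outside the ring, and C6 is a ring methylene bonded to O7.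

Two ring bonds break, C5-S1 and C6-O7, and no new link between separate atoms appears: the ring opens into two fragments. C5-C3 rises to a double bond, C2-C6 rises to a double bond, O7-S1 rises to a double bond, and C3-C2 drops to a single bond. The varied group is bonded directly to C5, an atom that loses its bond to S1, so it stands on a reacting atom in both members. The cyano group of the 3-cyanophenyl member lies further off, out on the benzene ring. The products are sulfur dioxide, holding S1 and O7, and a diene running C5, C3, C2, C6, with a methylene end at C6 and the varied group on C5.

Each structure is the one optimised in the gas phase, with the solvent model added by a single-point calculation; no lower barrier is named where the two lie within 1.0 kcal/mol; all barriers here are electronic energies from one level, B3LYP-D3(BJ)/def2-SVP; either member's barrier starts from the reactant at its lowest located minimum.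

The 3-cyanophenyl member's barrier stands at 17.8 kcal/mol and the methoxymethyl member's at 20.7 kcal/mol in the gas phase: the two lie 2.9 kcal/mol apart, and the 3-cyanophenyl member has the lower barrier.

The barriers in a conductor-like polarizable continuum model of acetonitrile are 18.4 kcal/mol for the 3-cyanophenyl member and 20.6 kcal/mol for the methoxymethyl member; the gap is 2.2 kcal/mol, and the lower barrier is the 3-cyanophenyl member's.

The change from the gas phase to the conductor-like model of acetonitrile moves the 3-cyanophenyl member's barrier by +0.6 kcal/mol and the methoxymethyl member's by -0.1 kcal/mol; the methoxymethyl member's barrier less the 3-cyanophenyl member's makes a gap of +2.9 kcal/mol before the change and of +2.2 kcal/mol after, a move of 0.7 kcal/mol.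

With 289 pairs of 249 reactions of this class counted, a barrier's move has a median size of 0.5 kcal/mol, a gap's move one of 0.4 kcal/mol, and eight of ten gaps move by no more than 0.9 kcal/mol; of the 148 pairs whose gap is called in the gas phase, the order in the conductor-like model of acetonitrile is the same in 124, the reverse in none and too close to call in 24; this pair is one of those counted.

With a further pair of the class in view, the gap in the gas phase stands for the gap in the conductor-like model of acetonitrile, give or take 0.9 kcal/mol in eight cases of ten; against a gap's 0.4 kcal/mol, a barrier's own median move is 0.5 kcal/mol: more, but not twice as much; how true the continuum model is lies outside these numbers.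

The gap of this pair moves by 0.7 kcal/mol, which lies within the 0.9 kcal/mol that covers eight cases of ten; the 3-cyanophenyl member has the lower barrier in the gas phase and in the conductor-like model of acetonitrile alike: the order holds.

How often such an estimate holds was counted on some computed cases of the class; for further cases it may hold less often.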